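What does it cost to stitch these two small molecules into one ring? The step as drawn is `C1CC1[C:8]#[N+:7][O-:1].Clc1cccc([C:4]#[N:3])c1>>Clc1cccc(-[c:4]2[o:1][n:7][c:8](C3CC3)[n:3]2)c1`.

The step drawn here, read from left to right, is a 1,3-dipolar cycloaddition of a nitrile oxide to a cyano group.

Partner A is `[O-:1][N+:7]#[C:8]C1CC1`, which bears O1, N7 and C8, and partner B is `[N:3]#[C:4]c1cccc(Cl)c1`, which bears N3 and C4. In partner A, O1 carries the formal minus charge and N7 the formal plus, and C8 bears the cyclopropyl ring. In partner B, C4 sits on the benzene ring, with the chlorine meta to the cyano group. Two bonds must form, C8-N3 and O1-C4, and the new ring then runs C4, O1, N7, C8, N3. Nothing has to break outright: C8-N7 and N3-C4 are triple bonds as drawn, and both end up inside the ring, as does N7-O1.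

That leaves plain questions. How long are the two new contacts at the transition state, where the reacting atoms form a ring of five atoms? Does one new bond run away from the other? Which partner pays for the bending?

The optimised saddle point has 2.05 Å for C8-N3 and 2.20 Å for O1-C4 at the transition state. For scale, the ring ends up with a C8-N3 distance of 1.38 Å at the product end of the path and an O1-C4 distance of 1.34 Å. To judge progress, bond orders are Wiberg bond orders in the IAO basis and charges are IAO charges, at B3LYP-D3(BJ)/def2-SVP. C8-N3 has made 25% of its change in bond order at the transition state, and O1-C4 has made 20% of its change in bond order. C8-N3 and O1-C4 are about equally far along at the transition state. The transition state is early. The path runs in one stage, with a single imaginary frequency of 416i cm-1.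

Now the price. For the energies, the level is ωB97M-V/def2-TZVP//B3LYP-D3(BJ)/def2-SVP in the gas phase, the energies are given in free energy (harmonic, 1 atm) and a barrier is counted from the separated molecules, unless something else is named. How high is the climb? The calculation gives a barrier of 24.5 kcal/mol at ωB97M-V/def2-TZVP//B3LYP-D3(BJ)/def2-SVP in the gas phase, in free energy (harmonic, 1 atm), above the separated molecules.

Which partner does the bending? The electronic distortion energy of partner A at B3LYP-D3(BJ)/def2-SVP in the gas phase, 22.1 kcal/mol, is larger than that of partner B, 5.5 kcal/mol. Against that bill stands an electronic interaction energy of -19.5 kcal/mol between the two distorted partners at the transition state at B3LYP-D3(BJ)/def2-SVP in the gas phase. Which pair of frontier orbitals lies closest? In the calculation, the gap from the HOMO of partner B to the LUMO of partner A at B3LYP-D3(BJ)/def2-SVP, 7.8 eV, is larger than the gap from the HOMO of partner A to the LUMO of partner B at B3LYP-D3(BJ)/def2-SVP, 4.6 eV.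

Where does the step end? The two sides are separated by a reaction energy of -45.5 kcal/mol at ωB97M-V/def2-TZVP//B3LYP-D3(BJ)/def2-SVP in the gas phase, in free energy (harmonic, 1 atm), between the separate, relaxed molecules of the two sides.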